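Start at the reactant end of the path, before any bond has started to change. The step as drawn, with the reacting atoms labelled: `[CH3:5][OH:1].C/[N:9]=[CH:3]/CCC#N>>[CH2:5]=[O:1].C[NH:9][CH2:3]CCC#N`. The step drawn here, read from left to right, is an uncatalysed transfer of two hydrogens from an alcohol to an imine.

On the left stand two molecules. One is methanol, `[CH3:5][OH:1]`. Its carbon, C5, carries three hydrogens, one of them named H5, and its oxygen, O1, carries the hydroxyl hydrogen H1. Nothing but those hydrogens and O1 stands on C5. The other molecule is the imine `C/[N:9]=[CH:3]/CCC#N`, whose double bond joins N9 and C3. N9 bears a methyl group and no hydrogen. C3 bears one hydrogen and a chain of two methylene groups that ends in a cyano group. Walking out from C3, that is methylene, methylene, then the cyano carbon. The cyano group and the methyl group stay as they are from left to right.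

What has to change can be read off the two sides. Two bonds break: H5-C5 and O1-H1. Two bonds form: H5-C3 and H1-N9. So H5 passes from carbon to carbon, C5 to C3, and H1 passes from oxygen to nitrogen, O1 to N9, both in the same step. On the alcohol side C5-O1 rises to a double bond. On the imine side C3-N9 drops to a single bond.

On the right stand formaldehyde, `[CH2:5]=[O:1]`, and the secondary amine `CNCCCC#N`. Two molecules go in and two come out: the hydrogens H1 and H5 are the only atoms that cross from one molecule to the other, and no bond between heavy atoms joins the partners at either end. No carbon-carbon bond changes anywhere.

Quick hydrogen bookkeeping for later. C5 goes from three hydrogens to two, and O1 from one hydrogen to none. C3 goes from one hydrogen to two, which makes it a methylene group on the end of the chain, and N9 goes from none to one. In the amine, N9 ends up bonded to the methyl group, to the former H1 and to C3.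

Counted from the complex of the two partners, the energies are electronic, at B3LYP-D3(BJ)/def2-SVP in the gas phase; how far a bond has come is measured by the share made of its change in Wiberg bond order from end to end of the path. The barrier comes to 33.1 kcal/mol, the reaction energy to +6.9 kcal/mol. At the saddle point H5-C3 measures 1.55 Å (bond order 0.32), H1-N9 measures 1.12 Å (bond order 0.63), H5-C5 measures 1.28 Å (bond order 0.60) and O1-H1 measures 1.40 Å (bond order 0.26). There the four forming and breaking bonds have come 51% of their way on the mean; in its class, 92 steps computed alike, the median is 51% and eight of ten lie between 49% and 56%: this step lies inside that span. These steps split at their median reaction energy, +4.0 kcal/mol: the half with the lower reaction energies has its saddle points at a median of 50%, the other half at 54%: in this class the bonds have come less far at the saddle points of the steps with the lower reaction energies; this step is of the half with the higher reaction energies. Three classes computed alike, in the order of their median reaction energies, each with that median and with the median of how far the bonds have come at its saddle points: a 1,3-dipolar cycloaddition of a nitrile oxide to an alkene, 1,479 steps: -34.6 kcal/mol, 26%; a 1,3-dipolar cycloaddition of a diazo compound to an alkene, 675 steps: -23.3 kcal/mol, 34%; this step's class, 92 steps: +4.0 kcal/mol, 51%. On a next step of this step's class allow for 5 points to either side of the class's median: eight of ten or more of its steps lie within that; less far the lower that next step's reaction energy. At the more reliable ωB97M-V/def2-TZVP the median reaction energy for the 1,3-dipolar cycloaddition of a nitrile oxide to an alkene would be about -45 kcal/mol in place of -34.6 kcal/mol. At ωB97M-V/def2-TZVP the median reaction energy for the 1,3-dipolar cycloaddition of a diazo compound to an alkene would be about -31 kcal/mol in place of -23.3 kcal/mol.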